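Which of the two ways in which `[N-]=[N+]=O` can add across the double bond of `C=C(C)[Si](C)(C)C` has the lower barrier, and by how much?

In `C[Si](C)(C)[C:1](C)=[CH2:6]` the double bond joins C1 and C6. C1 carries a methyl group and a trimethylsilyl group, whose silicon stands directly on it, while C6 is a methylene end with two hydrogens. In `[N-:7]=[N+:8]=[O:9]` the atom N7 stands at one end, O9 at the other, and N8 between them. Both ends must bond to the alkene, and the two carbons differ, so two orientations exist.

One path, named substituted carbon at nitrogen, is drawn as `[N-:7]=[N+:8]=[O:9].C[Si](C)(C)[C:1](C)=[CH2:6]>>C[Si](C)(C)[C@@:1]1(C)[N:7]=[N:8][O:9][CH2:6]1`. Here N7-C1 and O9-C6 form, and the product `C[C@@:1]1([Si](C)(C)C)[CH2:6][O:9][N:8]=[N:7]1` has the ring C1, N7, N8, O9, C6. The other path, named substituted carbon at oxygen, is drawn as `[N-:7]=[N+:8]=[O:9].C[Si](C)(C)[C:1](C)=[CH2:6]>>C[Si](C)(C)[C@@:1]1(C)[O:9][N:8]=[N:7][CH2:6]1`. Here O9-C1 and N7-C6 form, and the product `C[C@@:1]1([Si](C)(C)C)[CH2:6][N:7]=[N:8][O:9]1` has the ring C1, O9, N8, N7, C6. Each path thus forms two new bonds and closes a ring of five atoms. On either path C1-C6 drops to a single bond, and so does O9-N8.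

From the structures alone one would expect the alkene to donate electron density into the three-atom partner. The forecaster reasoned that N7 would carry the largest accepting coefficient and would bond early. It reasoned that the methyl and trimethylsilyl groups would push electron density toward C6, which would then carry the largest donating coefficient. The forecaster expected that large would match large, with N7 going to C6 and O9 going to C1. The forecaster thought that a close early contact of N7 at C1 would cost more than a contact of O9 there. The forecaster judged that the substituted carbon at oxygen path would have the lower barrier, and it guessed a figure for the size of the gap.

What follows is electronic energy at ωB97M-V/def2-TZVP on geometries from B3LYP-D3(BJ)/def2-SVP in the gas phase, with each barrier counted from the separated molecules, wherever nothing else is named. The direction of the gap comes first: the blind forecast that the substituted carbon at oxygen path would have the lower barrier holds: the barrier in electronic energy above the separated molecules at ωB97M-V/def2-TZVP//B3LYP-D3(BJ)/def2-SVP in the gas phase on the substituted carbon at oxygen path, 26.2 kcal/mol, is lower than that on the substituted carbon at nitrogen path, 27.3 kcal/mol. The blind forecast of 3.0 kcal/mol for the gap by which the substituted carbon at oxygen path would lie below the other, both barriers taken in electronic energy above the separated molecules at ωB97M-V/def2-TZVP//B3LYP-D3(BJ)/def2-SVP in the gas phase, came out 1.9 kcal/mol too large, which counts as a hit.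

What remains is to follow each orientation to its saddle point, where the reacting atoms form a ring of five atoms. The bond orders are of Wiberg's kind, in the IAO basis, at B3LYP-D3(BJ)/def2-SVP.

The optimised structure of one saddle point has lengths of 2.05 Å for O9-C6 and 2.04 Å for N7-C1 at the transition state of the substituted carbon at nitrogen path. In terms of bond order, O9-C6 has made 38% of its change in bond order, and N7-C1 has made 43% of its change in bond order. Its place on the path is plain from the calculation: the transition state of the substituted carbon at nitrogen path is central.

Turning to the rival orientation, the calculation locates a saddle point with lengths of 2.17 Å for O9-C1 and 1.98 Å for N7-C6 at the transition state of the substituted carbon at oxygen path. For the new bonds here, O9-C1 has made 32% of its change in bond order, and N7-C6 has made 47% of its change in bond order. Along the path, the transition state of the substituted carbon at oxygen path is early.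

Put side by side, the barrier in electronic energy above the separated molecules at ωB97M-V/def2-TZVP//B3LYP-D3(BJ)/def2-SVP in the gas phase of the substituted carbon at nitrogen path lies 1.1 kcal/mol above that of the substituted carbon at oxygen path. The answer to the question is that the substituted carbon at oxygen path is favoured over the substituted carbon at nitrogen path, of the paths computed.

The two products differ in which atom of the ring sits on C1. For these two rings, the reaction energy in electronic energy between the separate, relaxed molecules of the two sides at ωB97M-V/def2-TZVP//B3LYP-D3(BJ)/def2-SVP in the gas phase on the substituted carbon at oxygen path, -12.1 kcal/mol, and that on the substituted carbon at nitrogen path, -12.3 kcal/mol, are about the same.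

The same two saddle points give one further comparison: the barrier in electronic energy above the separated molecules at B3LYP-D3(BJ)/def2-SVP in the gas phase on the substituted carbon at oxygen path, 19.9 kcal/mol, is lower than that on the substituted carbon at nitrogen path, 21.6 kcal/mol.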